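The problem as it is set. Given is the step `C=[C:6]([C:9](N)=O)/[C:3](N)=[CH:4]\N>>C=[C:6]=[C:3](N)[C@H:4](N)[C:9](N)=O`. How high is the barrier, and how long are C9-C4 and C9-C6 at the transition state? The convention for the answer: unless something else is named, an energy here is an electronic energy at B3LYP-D3/TZVP in the gas phase, and a barrier is counted from the reactant as the data set optimised it on its own. The energies are the RGD1 data set's own, at B3LYP-D3/TZVP; the set assigned the saddle point to this reaction with a trained classifier and reports no path followed from it at a DFT level; bond orders and charges are ours, at B3LYP-D3(BJ)/def2-SVP on the data set's geometries.

I read the structures. In the reactant, C9 is the carbonyl carbon of an amide group, and it is bonded to C6. C6 also carries a methylene group by a double bond and is bonded to C3. C3 bears an amino group and is double-bonded to C4, which bears another amino group and one hydrogen. In the product, C9 is bonded to C4. So C9-C4 forms. C9-C6 breaks. C3-C4 drops to a single bond. C3-C6 rises to a double bond, and C6 is then the middle carbon of an allene. One molecule on each side. I commit: the amide group shifts between the two outer carbons of a three-carbon unit.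

What kind of transition state? The reacting atoms are C9, C6, C3 and C4. They form a ring of four atoms. C9 is held by both C6 and C4 at the saddle point.

How long are the two bonds there? The forecaster pictured C9 bridging C6 and C4 with both contacts stretched. It reasoned that the amino groups on C3 and C4 would push electron density toward the carbonyl carbon. It expected the forming bond to be the longer of the two, since the forecaster thought of the breaking bond as still the main anchor.

For the saddle point the calculation gives lengths of 1.72 Å for C9-C4 and 1.60 Å for C9-C6 at the transition state. On the forming bond: the forecast of 2.20 Å for C9-C4 came out 0.48 Å too long. On the breaking bond: the forecast of 2.08 Å for C9-C6 came out 0.48 Å too long.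

How far has each bond come? I need a definition here: by bond order is meant the Wiberg bond order in the IAO basis, by charge the IAO charge, at B3LYP-D3(BJ)/def2-SVP on the data set's geometries. At the saddle point I find C9-C4 with a bond order of 0.72 at the transition state and C9-C6 with a bond order of 0.82. In shares of change, C9-C4 has made 79% of its change in bond order, and C9-C6 has made 16% of its change in bond order. The carbon backbone has C3-C6 with a bond order of 1.12 and C3-C4 with a bond order of 1.01.

Now the height. The forecaster judged that such a shift of a carbon group should be demanding by itself, since the migrating carbon would have to span two centres with poor overlap. It reasoned that the allene product would be worse off than the diene. It expected the amino and amide substitution to ease the cost considerably.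

The calculation gives a barrier of 71.5 kcal/mol in electronic energy at B3LYP-D3/TZVP in the gas phase (above the reactant as the data set optimised it on its own). On the height: the blind forecast of 33.0 kcal/mol for the barrier in electronic energy at B3LYP-D3/TZVP in the gas phase (above the reactant as the data set optimised it on its own) came out 38.5 kcal/mol too low.

What of the two sides? The calculation gives a reaction energy of 13.4 kcal/mol in electronic energy at B3LYP-D3/TZVP in the gas phase (between the molecules of the two sides, each as the data set optimised it on its own). For the way back it gives a 58.1 kcal/mol reverse barrier in electronic energy at B3LYP-D3/TZVP in the gas phase (above the product as the data set optimised it on its own).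

In short: a barrier of 71.5 kcal/mol in electronic energy at B3LYP-D3/TZVP in the gas phase (above the reactant as the data set optimised it on its own); C9-C4 at 1.72 Å and C9-C6 at 1.60 Å at the transition state.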